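`C/[CH:10]=[CH:2]\c1cccc(Cl)c1.C[C:6](=[O:3])[O:7][OH:8]>>C[C@@H:10]1[C@H:2](c2cccc(Cl)c2)[O:8]1.C[C:6]([OH:3])=[O:7]`

`C[Si](C)(C)/[CH:2]=[CH:10]\C.C[C:6](=[O:3])[O:7][OH:8]>>C[Si](C)(C)[C@H:2]1[C@@H:10](C)[O:8]1.C[C:6]([OH:3])=[O:7]`

Read from left to right, both reactions drawn here are of one class: each is an epoxidation of an alkene by a peracid (the Prilezhaev reaction).

Same in the 3-chlorophenyl member and the trimethylsilyl member: the oxidant, the alkene core, and every bond that changes. The oxidant is a peracid: C6 carries a methyl group, the carbonyl oxygen O3 and the chain O7, O8, H8, with H8 at the end on O8. The alkene is a carbon-carbon double bond between C10 and C2, with a methyl group on C10 and the varied group on C2, the two cis as drawn.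

C10-O8 and C2-O8 form, so O8 ends up bonded to both alkene carbons. O8-O7 and O8-H8 break, and H8-O3 forms: the hydrogen passes from O8 to O3. C10-C2 drops to a single bond. C6-O3 drops to a single bond and O7-C6 rises to a double bond.

The one thing changed is the group on C2. In the 3-chlorophenyl member it is a benzene ring bound through a ring carbon, with chlorine at position three of that ring. In the trimethylsilyl member it is a silicon atom bearing three methyl groups, bound to C2 through silicon. Either way the group sits directly on an atom that gains a bond, the one to O8.

The products: an epoxide, a three-membered ring of two carbons and one oxygen, with the methyl group on one ring carbon and the member's group on the other; and acetic acid.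

The two barriers have one kind of zero: the separated molecules; the level B3LYP-D3(BJ)/def2-SVP and the gas phase hold for every barrier here; at 1.0 kcal/mol or less a gap counts as too close to call; one set of geometries, from B3LYP-D3(BJ)/def2-SVP, serves both kinds of energy, and the harmonic frequencies come from there too; zero-point-corrected means that the zero-point energy of the harmonic vibrations is added to the electronic energy.

In electronic energy the barrier is 11.3 kcal/mol for the 3-chlorophenyl member and 8.6 kcal/mol for the trimethylsilyl member: the trimethylsilyl member has the lower one, by 2.7 kcal/mol.

The barriers in the zero-point-corrected energy are 10.8 kcal/mol for the 3-chlorophenyl member and 8.7 kcal/mol for the trimethylsilyl member: the two lie 2.1 kcal/mol apart, and the trimethylsilyl member has the lower barrier.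

Going from electronic energy to the zero-point-corrected energy, the barrier of the 3-chlorophenyl member moves by -0.5 kcal/mol, that of the trimethylsilyl member by +0.1 kcal/mol; with its sign, as the trimethylsilyl member's barrier less the 3-chlorophenyl member's, the gap reads -2.7 kcal/mol and then -2.1 kcal/mol: a move of 0.6 kcal/mol.

Taking the counted pairs of the class together, 551 pairs of 404 reactions, the same change of the kind of energy moves a barrier by 0.2 kcal/mol in the median and a pair's gap by 0.1 kcal/mol, sizes without sign; eight of ten gaps move by 0.3 kcal/mol or less; where the gap is called in electronic energy, in 390 pairs, the order holds in the zero-point-corrected energy in 380, turns in none and is too close to call in 10; this pair is among those counted.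

Where a further pair of the class comes in, take the gap in electronic energy as the estimate of the gap in the zero-point-corrected energy, usually to within 0.3 kcal/mol; a barrier by itself moves by 0.2 kcal/mol in the median, at least twice as far as a gap (0.1 kcal/mol); what is counted is how the change of the kind of energy carries through a pair, not the error of the harmonic treatment.

For this pair the gap's move is 0.6 kcal/mol: beyond the 0.3 kcal/mol of eight in ten; the trimethylsilyl member has the lower barrier in electronic energy and in the zero-point-corrected energy alike: the order holds.

How often such an estimate holds was counted on some computed cases of the class; for further cases it may hold less often.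

B3LYP-D3(BJ)/def2-SVP puts the electronic barriers too low. On the same geometries ωB97M-V/def2-TZVP gives electronic barriers of 23.2 kcal/mol for the 3-chlorophenyl member and 21.8 kcal/mol for the trimethylsilyl member, though it may overshoot there. With zero-point energy, by the same corrections as above, they become 22.7 kcal/mol for the 3-chlorophenyl member and 21.9 kcal/mol for the trimethylsilyl member, so there the two barriers are too close to rank.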